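`[cH:9]1[cH:3][n:2][n:5][cH:11][n:6]1.CC(=O)O[CH:7]=[C:10](C)C`

Which bonds have to be made and broken, C3-C10 and C11-C7 being the two to be made, in the step `[cH:9]1[cH:3][n:2][n:5][cH:11][n:6]1.CC(=O)O[CH:7]=[C:10](C)C>>CC(=O)O[C@@H:7]1[C@H:11]2[N:5]=[N:2][C@H:3]([CH:9]=[N:6]2)[C:10]1(C)C`?

As drawn, from left to right, this step is a Diels-Alder reaction of an azine with an alkene.

The left side holds two molecules. The first is a triazine, a six-membered ring of C3, N2, N5, C11, N6 and C9, in which N2 and N5 are neighbours, N6 stands between C11 and C9, and each of the three ring carbons carries one hydrogen. The second is an enol acetate: the acetate oxygen is bonded to C7, which also carries one hydrogen and is double-bonded to C10, and C10 carries two methyl groups. The right side holds one molecule, a bicyclic adduct with C3 and C11 as bridgeheads, joined by three two-atom bridges: N2 and N5, C9 and N6, C10 and C7. C3 carries C10, N2, C9 and its hydrogen; C11 carries C7, N5, N6 and its hydrogen. C3-C10 forms at one end of the alkene, and C11-C7 forms at the other. No bond between labelled atoms is gone. C10-C7 drops to a single bond. N2-N5 rises to a double bond. C9-N6 rises to a double bond. C3-N2, N5-C11, C9-C3 and C11-N6 each drop to a single bond.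

A reaction energy is the difference between the separate, relaxed molecules of the two sides; both levels are run on one set of geometries, from B3LYP-D3(BJ)/def2-SVP; electronic energies in the gas phase are used throughout.

The reaction energy of this step is -13.3 kcal/mol at M06-2X/def2-TZVP, -16.9 kcal/mol at ωB97M-V/def2-TZVP; that is a shift of -3.6 kcal/mol.

Among the 586 steps counted for this class, shifts run from -3.7 kcal/mol to -2.6 kcal/mol in eight cases of ten, with a median of -3.1 kcal/mol; this step, one of those counted, lies inside that span.

As to a further step of the class, the class's rule gives that step's reaction energy at ωB97M-V/def2-TZVP as the one at M06-2X/def2-TZVP less 3.1 kcal/mol, usually to within 0.6 kcal/mol, as far as that span reaches from the median; the margin tells how well the one level can stand in for the other in this class, not how accurate either is.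

For this step the rule yields -13.3 kcal/mol less 3.1 kcal/mol, that is -16.4 kcal/mol, where ωB97M-V/def2-TZVP gives -16.9 kcal/mol; the difference, 0.5 kcal/mol, is inside the margin.

How often such an estimate holds was counted on some computed cases of the class; for further cases it may hold less often.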